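`N#Cc1cccc([CH2:1][OH:5])c1.C1C[C:8](=[O:9])C1`

C1 in `N#Cc1cccc([CH2:1][OH:5])c1` carries a benzene ring with a cyano group meta to it, the hydroxyl oxygen O5 with its H5, and H1 as one of its two hydrogens. C8 in `C1C[C:8](=[O:9])C1` is the carbonyl carbon of a four-membered ring, with O9 as its oxygen. The reaction as drawn is `N#Cc1cccc([CH2:1][OH:5])c1.C1C[C:8](=[O:9])C1>>N#Cc1cccc([CH:1]=[O:5])c1.C1C[CH:8]([OH:9])C1`. The step drawn here, read from left to right, is an uncatalysed transfer of two hydrogens from an alcohol to a carbonyl group. H1-C1 and O5-H5 break, H1-C8 and H5-O9 form, C1-O5 rises to a double bond and C8-O9 drops to a single bond.

From the structures alone, a forecaster can say a good deal about this step. The forecaster reasoned that the two hydrogens would move in the same event through a single transition state, so the path should run in one stage. The forecaster thought the cyano group would make C1 a poorer source of hydride. It reasoned that C8 should take up hydride readily, so the step should be close to thermoneutral and the transition state should be central. The forecaster judged the motion of H5 between the two oxygens to be easy, and it expected H5-O9 to change before O5-H5. The forecaster judged the barrier from the lack of any catalyst or polar medium.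

Now for the calculation. Unless something else is named, an energy here is an electronic energy at B3LYP-D3(BJ)/def2-SVP in the gas phase and a barrier is counted from the complex of the two partners. The bond orders are of Wiberg's kind, in the IAO basis and the charges are IAO charges. Look at H1 between C1 and C8, and at H5 between O5 and O9: at 24% of the stretch of the path in which the bonds change, the electronic energy at B3LYP-D3(BJ)/def2-SVP in the gas phase is 19.7 kcal/mol above the complex of the two partners, with H1-C8 at 1.72 Å (bond order 0.10), H5-O9 at 1.50 Å (0.15), H1-C1 at 1.12 Å (0.82), O5-H5 at 0.99 Å (0.71).

Where does the transition state lie? The transition state is reached at 49% of the stretch of the path in which the bonds change. As to its position, the blind forecast that the transition state would be central holds: judged by how far the bond changes have come at the transition state, 50% on average (under 40% early, over 60% late), the transition state is central; the per cent of the stretch says where it lies on the way, which is another measure.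

Do the bonds change together or one after the other? H1-C8, H5-O9, H1-C1 and O5-H5 are about equally far along at the transition state. What of the two bonds at H5? H5-O9 reaches half of its change at 48% of the stretch of the path in which the bonds change, and O5-H5 reaches half of its change at 49% of that stretch. The blind forecast that H5-O9 would change before O5-H5 along the path stays open: the calculation does not settle it.

How high is the transition state? The calculation gives a 38.8 kcal/mol barrier in electronic energy above the complex of the two partners at ωB97M-V/def2-TZVP//B3LYP-D3(BJ)/def2-SVP in the gas phase, beside a 33.0 kcal/mol barrier in electronic energy above the complex of the two partners at B3LYP-D3(BJ)/def2-SVP in the gas phase. The blind forecast of 38.0 kcal/mol for the barrier in electronic energy above the complex of the two partners at B3LYP-D3(BJ)/def2-SVP in the gas phase lies 5.0 kcal/mol over the calculated value. For the path as a whole, the blind forecast that the path would run in one stage holds: along the path the bonds change in one stage.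

Now check H1 at C8 and H5 at O9 once more: at 95% of the stretch of the path in which the bonds change, the electronic energy at B3LYP-D3(BJ)/def2-SVP in the gas phase is 16.7 kcal/mol above the complex of the two partners, with H1-C8 at 1.10 Å (bond order 0.85), H5-O9 at 0.98 Å (0.77), H1-C1 at 1.78 Å (0.08), O5-H5 at 1.69 Å (0.10). At 95% of that stretch the path is not yet at its end: the energy there lies 12.7 kcal/mol above the minimum at the product end of the path. The step carries a 4.0 kcal/mol reaction energy in electronic energy between the minima at the two ends of the path at B3LYP-D3(BJ)/def2-SVP in the gas phase.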